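Let us begin with the bonds that have to be made and broken in this step: `c1ccccc1Oc1c2CC(C)(C)Oc2cc(c1)[CH:3]=[O:8].[C@@H]1([C:2](=O)[OH:11])CCC[N:6]1[C:4]1CCOC[CH:7]=1>>c1c(cccc1)Oc1c2CC(Oc2cc([C@H:3]([C@@H:7]2/[C:4](=[N+:6]3\[C@@H](CCC3)[C:2]([O-:11])=O)CCOC2)[OH:8])c1)(C)C`. Look at the labels. C3-C7 forms, joining the aldehyde carbon of the substrate to the ring carbon of the pyranone proline enamine that carries one hydrogen. O8-H11 forms and H11-O11 breaks, so H11 leaves the carboxylic acid group for the aldehyde oxygen. C4-C7 turns into a single bond, N6-C4 turns into a double bond, and C3-O8 falls to a single bond. What do you see in the product? N6 bears a positive formal charge, O11 a negative one, and C3 carries a hydroxyl group.

In kind, the step is an addition of a proline enamine to an aldehyde.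

Now the open questions. How high is the barrier of this step? Is that one number or several? Which kind of energy do you quote, and from what do you count? You need a convention for that: barriers start from the separated molecules, in gas-phase electronic energy, except where stated. Behind the structures and energies stands a neural network potential named OrbMol v2.

So what do you quote for this saddle point? You quote a barrier of 6.2 kcal/mol in electronic energy above the separated molecules. The path was traced from a single starting conformer.

Next, change the kind of energy. Treating low modes after Grimme means that the entropy of each vibration lies between that of a harmonic oscillator and that of a free rotor, the softer the vibration the closer to the rotor, while zero-point energy and enthalpy stay harmonic. Use that free energy and you have a barrier of 21.7 kcal/mol in free energy (1 atm, 298 K, low modes after Grimme) above the isolated molecules. Side by side, the barrier from the separate molecules goes up by 15.5 kcal/mol as free energy is used instead of electronic energy.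

Now the other question: from where do you count? Two partners give you two zeros, the molecules apart and the molecules in contact as one minimum. Take the second zero, and you read a barrier of 20.0 kcal/mol in electronic energy above the complex of the two partners. The electronic barrier is 13.8 kcal/mol higher from the complex of the two partners than from the isolated molecules. The free-energy counterpart is a barrier of 20.0 kcal/mol in free energy above the two partners' complex.

The step has a reaction energy of 3.1 kcal/mol in electronic energy from one end of the path to the other (a count that starts at the reactant complex). The potential stands in for ωB97M-V/def2-TZVPD. A fit to DFT on similar steps lowered the energy of the saddle point by three tenths of a kcal/mol. Zero-point energy is left out of the electronic energies, while a hydrogen moves in this step.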